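Start with what hangs on the ring, then read the whole step as drawn: `COC(OC)/C(C)=[C:8]1/[CH2:3][C:5](=O)[O:1]1>>COC(OC)C(C)=[C:8]=[O:1].O=[C:5]=[CH2:3]`. As drawn, from left to right, this step is a [2+2] cycloreversion of a 4-alkylidene beta-lactone to two ketenes.

The starting molecule is a lactone with a ring of four atoms, joined in the sequence O1, C5, C3, C8 and back to O1. C5 is the carbonyl carbon of the lactone, and beyond its two ring bonds it carries a double-bonded oxygen that has no label. C3 is a plain methylene: two hydrogens, and a link to C5 on one side and to C8 on the other. O1 is the ring oxygen, single-bonded to C5 and to C8. C8 is a ring carbon that also carries a double bond out of the ring to an unlabelled alkene carbon. That alkene carbon bears a methyl group and a dimethoxymethyl group, which is a carbon with two methoxy groups and one hydrogen. These substituents stand one bond away from C8, and C3, C5 and O1 carry none of them.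

Each of the four ring bonds changes. C3-C8 breaks, and C5-O1 breaks; these two stand opposite each other in the ring. C3-C5 rises to a double bond, and O1-C8 rises to a double bond. What is new is a pair of open molecules, each with two double bonds in a row. C8 now bears double bonds to O1 and to the alkene carbon, whose methyl and dimethoxymethyl groups are carried through untouched. C5 now bears double bonds to C3 and to its carbonyl oxygen, and C3 is a methylene end.

Counted from the reactant at its lowest located minimum; in this class one molecule passes through the saddle point; all at B3LYP-D3(BJ)/def2-SVP, geometries and harmonic frequencies too, as an ideal gas at 298.15 K and 1 atm. From electronic to Gibbs free energy a barrier adds three changes: zero-point energy, thermal enthalpy, and entropy times minus the temperature. In electronic energy 51.5 kcal/mol, in free energy 48.3 kcal/mol: this reaction's correction comes to -3.2 kcal/mol. By itself the entropy term is -0.7 kcal/mol: on one molecule's way to the saddle point, translation and nearly all rotation stay as they were. Over 55 counted reactions of the class: a median of -3.2 kcal/mol, -3.7 kcal/mol to -2.8 kcal/mol for four in five; here it lies inside that range. What to try on a further reaction of the class: take off 3.2 kcal/mol, allow a margin of 0.5 kcal/mol; at least four cases in five stayed inside that. Here: 51.5 kcal/mol less 3.2 kcal/mol leaves 48.3 kcal/mol, against 48.3 kcal/mol computed: 0.0 kcal/mol apart, inside the margin.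

How often such an estimate holds was counted on some computed cases of the class; for further cases it may hold less often.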